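`C/[C:5](N)=[C:4](/C)N[CH2:2]N`

On seeing the structures, the forecaster thought of a hydrogen shift coupled to a ring closure, with both events taking place in one step. The forecaster reasoned that the carbon giving up H2 could do so because two nitrogen lone pairs should support the positive character developing there. It reasoned further that the amino groups would push electron density into the carbon framework, so that one end of the double bond would attack and the other would take up the hydrogen. The forecaster judged the geometry to be severe, because a bridging hydrogen, a partly made carbon-carbon bond and a pyramidalised carbon would all have to be accommodated at once. A large barrier was therefore expected. The forecaster argued that the three-membered ring of the product would not be a strongly favourable outcome, so the transition state should look like the product and be late. The hydrogen was expected to sit roughly between its two carbons, and the forecaster pictured it somewhat closer to the carbon that receives it than to the carbon that gives it up.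

What the drawn structures themselves show is this. The reactant is `C/[C:5](N)=[C:4](/C)N[CH2:2]N` and the product is `C[CH:5](N)[C:4]1(C)N[CH:2]1N`. C5 and C4 share the double bond of the reactant; each bears a methyl group, C5 an amino group, and C4 the nitrogen that links it to C2. C2 carries an amino group and H2. Between the two pictures C2-H2 breaks, C5-H2 forms, and C2-C4 forms, which closes a three-membered ring of C2, C4 and the nitrogen between them. C4-C5 drops to a single bond. The reacting atoms C2, H2, C5 and C4 make up a ring of four atoms at the saddle point.

For the geometry of that saddle point the calculation gives lengths of 1.39 Å for C5-H2 and 2.34 Å for C2-C4 and 1.80 Å for C2-H2 at the transition state. A note on definitions belongs here: bond orders are Wiberg bond orders in the IAO basis and charges are IAO charges, at B3LYP-D3(BJ)/def2-SVP on the data set's geometries. The calculation assigns a bond order of 0.53 for C5-H2 at the transition state, a bond order of 0.32 for C2-H2 and a bond order of 0.20 for C2-C4. The former double bond shows a bond order of 1.25 for C4-C5. On how far the ring-closing bond has come: C2-C4 stands at 22% of its change in bond order, and at the transition state, C2-C4 is less advanced than C5-H2. Over all of them, the three forming and breaking bonds have made 48% of their change in bond order on average at the transition state.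

The energies need their convention stated: the level is B3LYP-D3/TZVP in the gas phase and the energies are given in electronic energy, unless something else is named; a barrier is counted from the reactant as the data set optimised it on its own. The RGD1 data set reports no path followed from this saddle point at a DFT level; it assigned the saddle point to this reaction with a trained classifier; the energies, at B3LYP-D3/TZVP, are the set's own, and the bond orders and charges are ours, at B3LYP-D3(BJ)/def2-SVP on the set's geometries. The calculation gives a 70.3 kcal/mol barrier in electronic energy at B3LYP-D3/TZVP in the gas phase (above the reactant as the data set optimised it on its own). Between the two sides it gives a 10.1 kcal/mol reaction energy in electronic energy at B3LYP-D3/TZVP in the gas phase (between the molecules of the two sides, each as the data set optimised it on its own). For the back reaction it gives a reverse barrier of 60.2 kcal/mol in electronic energy at B3LYP-D3/TZVP in the gas phase (above the product as the data set optimised it on its own).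

The verdicts can now be taken item by item. On the height of the barrier: the blind forecast of 55.0 kcal/mol for the barrier in electronic energy at B3LYP-D3/TZVP in the gas phase (above the reactant as the data set optimised it on its own) lies 15.3 kcal/mol under the calculated value. On the character of the saddle point: the blind forecast that the transition state would be late does not hold: the transition state is central. On the bond to the receiving carbon: the blind forecast of 1.35 Å for C5-H2 at the transition state is 0.04 Å shorter than the calculated value and counts as a hit. On the bond to the donating carbon: the forecast of 1.40 Å for C2-H2 is 0.40 Å shorter than the calculated value.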